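Student: One saddle point can be quoted as several numbers, so which one is "the barrier" of this step?

Tutor: Let us begin with the drawing, `C[C:4]([CH3:7])=[C:1](C)[N-:2][N+:3]#[C:10]C1OCCO1>>C[C:4](=[CH2:7])/[C:1](C)=[N:2]\[N:3]=[CH:10]\C1OCCO1`. On the left, C7 is a methyl carbon on C4. C4 also carries a second methyl group and is double-bonded to C1. C1 bears a methyl group of its own and the negatively charged N2. N2 is joined to the positively charged N3, and N3 is triple-bonded to C10. C10 carries a ring carbon that stands between two oxygen atoms. H7 is bonded to C7 on the left and to C10 on the right, so H7-C7 breaks and H7-C10 forms. In the drawing, C7-C4 rises to a double bond, C1-N2 rises to a double bond, and C4-C1 drops to a single bond.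

The step drawn here, read from left to right, is a [1,6] shift of hydrogen from a methyl group, cis to the dipole on the far carbon of the vinyl group, to the nitrile carbon of an N-vinyl nitrile imine, giving an azine. This shift is one of two rival steps of this nitrile imine, and this calculation does not show it to beat the other, ring closure to a 4H-pyrazole.

Now your question can be split into three. How high is the saddle point above the reactant? What happens to that figure when the structures stay and the energy method changes? And where does the step end?

We need a convention for the energies: unless the sentence names something else, read every energy as electronic energy at ωB97M-V/def2-TZVP on geometries from B3LYP-D3(BJ)/def2-SVP in the gas phase and every barrier as measured from the reactant at its lowest located minimum. On that footing, the step has a 25.6 kcal/mol barrier at ωB97M-V/def2-TZVP//B3LYP-D3(BJ)/def2-SVP in the gas phase, in electronic energy, above the reactant at its lowest located minimum.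

Now keep the structures and vary the method: one set of structures, the saddle point and the minima on both sides as optimised at B3LYP-D3(BJ)/def2-SVP, gives a barrier in electronic energy above the reactant at its lowest located minimum in the gas phase of 24.7 kcal/mol at B3LYP-D3(BJ)/def2-SVP, 25.7 kcal/mol at M06-2X/6-311+G(d,p), 23.9 kcal/mol at PBE0-D3(BJ)/def2-TZVP and 25.6 kcal/mol at ωB97M-V/def2-TZVP.

Two of these values can be compared with the one from the method that produced the geometries. With B3LYP-D3(BJ)/def2-SVP as the reference, M06-2X/6-311+G(d,p)//B3LYP-D3(BJ)/def2-SVP moves the barrier, counted from the reactant at its lowest located minimum, by no more than 1.0 kcal/mol, in electronic energy in the gas phase: the two values count as about the same. With B3LYP-D3(BJ)/def2-SVP as the reference, PBE0-D3(BJ)/def2-TZVP//B3LYP-D3(BJ)/def2-SVP moves the barrier, counted from the reactant at its lowest located minimum, by no more than 0.8 kcal/mol, in electronic energy in the gas phase: the two values count as about the same.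

That leaves the azine on the right of the drawing, where the step leads. The step has a reaction energy of -23.8 kcal/mol at B3LYP-D3(BJ)/def2-SVP in the gas phase, in electronic energy, between the minima at the two ends of the path. The path has a reaction energy of -31.0 kcal/mol at ωB97M-V/def2-TZVP//B3LYP-D3(BJ)/def2-SVP in the gas phase, in electronic energy, between the minima at the two ends of the path.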